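Let us begin with what the forecaster could see: the structures, the bonds that change, the level, the medium and the question asked. It saw no number of the calculation, and for the next few minutes we will keep the numbers off the board as well.

We write the step out in full: `[F:5][C:7][F:2].CC(C)(c1ccoc1)[C:9]#[CH:3]>>CC(C)(c1ccoc1)[C:9]1=[CH:3][C@:7]1([F:5])[F:2]`.

As drawn, from left to right, this step is an addition of a singlet carbene to an alkyne (a cyclopropene forms).

Partner A is `[F:5][C:7][F:2]`, which bears F2, F5 and C7, and partner B is `[CH:3]#[C:9]C(C)(C)c1ccoc1`, which bears C3 and C9.

Let us read the drawing slowly. C7 carries F2 and F5 and nothing else. C3 is the terminal alkyne carbon with its hydrogen, and C9 is joined to a carbon bearing two methyl groups and a furan ring. Two bonds form, C7-C3 and C7-C9. The drawn product holds a three-membered ring with a carbon-carbon double bond in it, and both fluorines stay on the saturated ring carbon.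

What would somebody expect from that alone? The forecaster pictured one transition state in which both new bonds close with different lengths. The forecaster reasoned that the carbene should attack the less encumbered terminal end at C3. It expected C7-C3 to be the shorter bond at the transition state and C7-C9 to be the longer one. The forecaster expected both bonds to stay well beyond their final length and judged the transition state to be early. For the height of the barrier, the forecaster reasoned that the stabilised carbene and the cost of bringing two molecules together should both add to it.

Now we turn to the calculation, and we start with the geometry. The path runs in one stage, and the saddle point carries a single imaginary frequency of 375i cm-1. We take the two forming bonds one at a time, beginning at the terminal carbon. The optimised structure has a C7-C3 distance of 2.48 Å at the transition state. The forecast of 2.10 Å for C7-C3 was 0.38 Å too short. Moving across to the substituted carbon, the same structure has a C7-C9 distance of 1.96 Å. The forecast of 2.50 Å for C7-C9 was 0.54 Å too long.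

Let us also look at the motion across the saddle point. There, of the stretching of the two forming bonds in the imaginary mode, C7-C3 makes up 23%, and of the stretching of the two forming bonds in the imaginary mode, C7-C9 makes up 77%. At the other end, the finished ring has a C7-C3 distance of 1.45 Å at the product end of the path and a C7-C9 distance of 1.45 Å.

How far have the bonds come? To ask that we need a convention: charges are IAO charges and bond orders are Wiberg bond orders in the IAO basis, at B3LYP-D3(BJ)/def2-SVP. The saddle point carries a C7-C3 bond order of 0.35 at the transition state, a C7-C9 bond order of 0.41 and a C3-C9 bond order of 2.47. The two carbon-fluorine bonds show an F5-C7 bond order of 1.06 and a C7-F2 bond order of 1.06. C7-C3 has made 33% of its change in bond order, and C7-C9 has made 40% of its change in bond order. On average the two forming bonds stand at 36% of their change in bond order. As for the place of the saddle point along the path, the blind forecast that the transition state would be early holds: the transition state is early.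

Which frontier pair should we look at? Partner B brings the HOMO of partner B at -6.3 eV at B3LYP-D3(BJ)/def2-SVP, and partner A brings the LUMO of partner A at -2.4 eV at B3LYP-D3(BJ)/def2-SVP. The gap from the HOMO of partner B to the LUMO of partner A at B3LYP-D3(BJ)/def2-SVP, 3.9 eV, is smaller than the gap from the HOMO of partner A to the LUMO of partner B at B3LYP-D3(BJ)/def2-SVP, 8.5 eV. Between the partners, partner B has given up 0.11 e of charge at the transition state, and partner A has taken up 0.11 e of charge at the transition state.

We now turn to energies, and here the level is PBE0-D3(BJ)/def2-TZVP//B3LYP-D3(BJ)/def2-SVP in the gas phase, energies are told in free energy (low modes after Grimme, 1 M) and a barrier is measured from the separated molecules, save where something else is named. What does it cost to bend the partners into place? The electronic distortion energy of partner B at B3LYP-D3(BJ)/def2-SVP in the gas phase, 7.2 kcal/mol, is larger than that of partner A, 0.6 kcal/mol. Set against that cost stands an electronic interaction energy of -2.1 kcal/mol between the two distorted partners at the transition state at B3LYP-D3(BJ)/def2-SVP in the gas phase. The 0.6 kcal/mol of electronic energy to distort partner A, the 7.2 kcal/mol of electronic energy to distort partner B and the electronic interaction energy of -2.1 kcal/mol between them add up to the barrier of 5.7 kcal/mol in electronic energy above the separated molecules at B3LYP-D3(BJ)/def2-SVP in the gas phase.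

From the separate partners through to the ring, the calculation arrives at a -46.0 kcal/mol reaction energy at PBE0-D3(BJ)/def2-TZVP//B3LYP-D3(BJ)/def2-SVP in the gas phase, in free energy (low modes after Grimme, 1 M), between the separate, relaxed molecules of the two sides. One question remains on the board, the height of the climb that the forecaster was asked about. The calculation gives a 16.5 kcal/mol barrier at PBE0-D3(BJ)/def2-TZVP//B3LYP-D3(BJ)/def2-SVP in the gas phase, in free energy (low modes after Grimme, 1 M), above the separated molecules. The blind forecast of 22.0 kcal/mol for the barrier in free energy (low modes after Grimme, 1 M) above the separated molecules at PBE0-D3(BJ)/def2-TZVP//B3LYP-D3(BJ)/def2-SVP in the gas phase was 5.5 kcal/mol too high. This step's reaction energy is better taken from ωB97M-V/def2-TZVP, which on the same geometries gives -36.4 kcal/mol in free energy. On the same geometries ωB97M-V/def2-TZVP puts this step's barrier 6.3 kcal/mol higher than PBE0-D3(BJ)/def2-TZVP does.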